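Notes to self on `C[CH:1](C(O)(O)[C:9](O)=[O:3])[OH:2]>>C[C:1](C(O)(O)[CH:9](O)[OH:3])=[O:2]`. Start with what is drawn. C1 carries a methyl group, the hydrogen H1 and the hydroxyl oxygen O2, which bears H2. C9 is the carbon of the carboxylic acid group, with its own hydroxyl group and the doubly bonded oxygen O3. Between C1 and C9 sits one carbon with two hydroxyl groups on it. The reactant is `CC(O)C(O)(O)C(=O)O` and the product is `CC(=O)C(O)(O)C(O)O`.

Bond bookkeeping, read off the two structures. C9-H1 forms and O3-H2 forms. C1-H1 breaks and O2-H2 breaks. C1-O2 rises to a double bond, and C9-O3 drops to a single bond. So one hydrogen goes from carbon to carbon and the other from oxygen to oxygen. The reacting atoms at the transition state make a ring of six atoms.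

Now the blind reading from the structures alone. The forecaster reasoned that nothing besides these two hydrogen shifts changes, so the path should run in a single stage with no intermediate. The forecaster pictured H1 crossing between two carbons separated by only one atom, and it thought this would be the costly part. The move of H2 was expected to be the easy part, since it would travel round a comfortable ring. The forecaster argued that the two transfers should reinforce each other, but that the cheaper proton motion would run ahead. O2-H2 was therefore expected to change before C1-H1. The forecaster judged that the neighbouring hydroxyl groups and the methyl group would do nothing much for the barrier. The forecaster assumed that alcohol to ketone against acid to hydrate should roughly balance, so the transition state would be central.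

Conventions before any number: unless something else is named, an energy here is an electronic energy at B3LYP-D3(BJ)/def2-SVP in the gas phase, and a barrier is counted from the minimum at the reactant end of the path. Also, by bond order is meant the Wiberg bond order in the IAO basis, by charge the IAO charge.

Walking the path from the reactant end. What to look at at the opening point is where H1 and H2 stand relative to their old and new partners: at 26% of the stretch of the path in which the bonds change the electronic energy at B3LYP-D3(BJ)/def2-SVP in the gas phase is 35.5 kcal/mol above the minimum at the reactant end of the path, with C9-H1 at 1.90 Å (bond order 0.05), O3-H2 at 1.51 Å (0.15), C1-H1 at 1.16 Å (0.84), O2-H2 at 0.99 Å (0.71).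

Next stop is the top of the profile, same four bonds, same question of where each hydrogen sits. In the calculation at 53% of that stretch the energy is 67.0 kcal/mol, with C9-H1 at 1.56 Å (bond order 0.39), O3-H2 at 1.14 Å (0.50), C1-H1 at 1.53 Å (0.40), O2-H2 at 1.32 Å (0.35).

The saddle point stands for a barrier of 67.0 kcal/mol in electronic energy above the minimum at the reactant end of the path at B3LYP-D3(BJ)/def2-SVP in the gas phase. A single-point energy on the same geometry yields a barrier of 70.5 kcal/mol in electronic energy above the minimum at the reactant end of the path at ωB97M-V/def2-TZVP//B3LYP-D3(BJ)/def2-SVP in the gas phase.

How high, then, against the blind number? The blind forecast of 45.0 kcal/mol for the barrier in electronic energy above the minimum at the reactant end of the path at B3LYP-D3(BJ)/def2-SVP in the gas phase came out 22.0 kcal/mol too low.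

Where on the path does the top lie? The transition state lies at 53% of the stretch of the path in which the bonds change. Concerning that position, the blind forecast that the transition state would be central holds: judged by how far the bond changes have come, the transition state is central.

Do the two breaking bonds go one after the other? For the bond to oxygen, O2-H2 reaches half of its change at 48% of the stretch of the path in which the bonds change, and for the bond to carbon, C1-H1 reaches half of its change at 50% of that stretch. On the sequence, the blind forecast that O2-H2 would change before C1-H1 along the path does not hold: along the path O2-H2 and C1-H1 change together.

Remaining item is the shape of the profile. The forecast that the path would run in one stage holds: the path has a single stage.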